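`O=C[C:7]([CH:5]=[CH2:8])=[CH2:2].C/[N:3]=[CH:6]/C1OCCO1`

The forecaster thought at once of the formyl group on C7 on seeing `O=C[C:7]([CH:5]=[CH2:8])=[CH2:2].C/[N:3]=[CH:6]/C1OCCO1>>C[N:3]1[CH2:8][CH:5]=[C:7](C=O)[CH2:2][C@H:6]1C1OCCO1`. As drawn, from left to right, this step is a hetero-Diels-Alder reaction of a diene with a heterodienophile. To fix names, partner A is `[CH2:8]=[CH:5][C:7](=[CH2:2])C=O`, which bears C2, C5, C7 and C8, and partner B is `C/[N:3]=[CH:6]/C1OCCO1`, which bears N3 and C6.

What can be read off the drawing alone? C7 carries the formyl group and sits between the methylene end C2 and the vinyl branch of C5 and C8. N3 carries a methyl group, and C6 carries a five-membered ring with two oxygen atoms. C2-C6 and C8-N3 form, and a six-membered ring closes through N3, C6, C2, C7, C5 and C8. C7-C5 rises to a double bond inside that ring, while C2-C7, C5-C8 and C6-N3 each drop to a single bond.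

How hard should the step be? The forecaster reasoned that the formyl group would pull electron density out of the C2-C7 double bond. It expected partner A to arrive electron-poor. It reasoned that partner B would meet partner A as a neutral molecule with no acid on its nitrogen. The forecaster concluded that the barrier should be an ordinary one for an unactivated pair of this kind.

How long should the two forming bonds be at the saddle point? Carbon-nitrogen bonds should be intrinsically shorter than carbon-carbon bonds, so the forecaster expected C8-N3 to be the shorter of the two distances. It expected C2-C6 to be a little longer.

Where on the path should the saddle point lie? The forecaster pictured both partial bonds as well inside bonding range. It reasoned that both would still be far from their final lengths. It concluded that the transition state would be central, midway along the path.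

The calculation takes over from here. What follows is electronic energy at ωB97M-V/def2-TZVP on geometries from B3LYP-D3(BJ)/def2-SVP in the gas phase, with each barrier counted from the separated molecules, wherever nothing else is named.

Which orbitals face each other across the narrower gap? Partner A offers the LUMO of partner A at -2.3 eV at B3LYP-D3(BJ)/def2-SVP, and partner B offers the HOMO of partner B at -6.7 eV at B3LYP-D3(BJ)/def2-SVP. The opposite pairing draws on the HOMO of partner A at -6.9 eV at B3LYP-D3(BJ)/def2-SVP and the LUMO of partner B at -0.5 eV at B3LYP-D3(BJ)/def2-SVP. The gap from the HOMO of partner B to the LUMO of partner A at B3LYP-D3(BJ)/def2-SVP, 4.5 eV, is smaller than the gap from the HOMO of partner A to the LUMO of partner B at B3LYP-D3(BJ)/def2-SVP, 6.5 eV.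

Is there a single saddle point between the two sides? The optimised structure has a single imaginary frequency of 440i cm-1, and along the path the bonds change in one stage. The reacting atoms form a ring of six atoms there, in an exo arrangement.

And the two forming bonds at that structure? Here stands C2-C6 at 2.26 Å at the transition state. The forecast of 2.25 Å for C2-C6 proved 0.01 Å too short, which counts as a hit. Its partner bond appears as C8-N3 at 2.11 Å. The forecast of 2.05 Å for C8-N3 proved 0.06 Å too short, which counts as a hit.

How far have these bonds come? By bond order is meant the Wiberg bond order in the IAO basis, by charge the IAO charge, at B3LYP-D3(BJ)/def2-SVP. The saddle point carries C2-C6 with a bond order of 0.33 at the transition state and C8-N3 with a bond order of 0.37. C2-C6 has covered 34% of the way to its product bond order, and C8-N3 has covered 37% of the way to its product bond order. The two forming bonds have made 35% of their change in bond order on average. The blind forecast that the transition state would be central does not hold: the saddle point is early.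

Where does the path lead? It ends with C2-C6 at 1.55 Å at the product end of the path and C8-N3 at 1.46 Å. The step carries a -39.9 kcal/mol reaction energy at ωB97M-V/def2-TZVP//B3LYP-D3(BJ)/def2-SVP in the gas phase, in electronic energy, between the separate, relaxed molecules of the two sides.

What does reaching the saddle point cost? The electronic distortion energy of partner B at B3LYP-D3(BJ)/def2-SVP in the gas phase, 9.5 kcal/mol, is smaller than that of partner A, 19.7 kcal/mol. The pay-back is an electronic interaction energy of -18.4 kcal/mol between the two distorted partners at the transition state at B3LYP-D3(BJ)/def2-SVP in the gas phase. The 19.7 kcal/mol of electronic energy to distort partner A, the 9.5 kcal/mol of electronic energy to distort partner B and the electronic interaction energy of -18.4 kcal/mol between them add up to the barrier of 10.8 kcal/mol in electronic energy above the separated molecules at B3LYP-D3(BJ)/def2-SVP in the gas phase. The climb asked about at the start comes out as a barrier of 18.9 kcal/mol at ωB97M-V/def2-TZVP//B3LYP-D3(BJ)/def2-SVP in the gas phase, in electronic energy, above the separated molecules. The blind forecast of 24.0 kcal/mol for the barrier in electronic energy above the separated molecules at ωB97M-V/def2-TZVP//B3LYP-D3(BJ)/def2-SVP in the gas phase proved 5.1 kcal/mol too high.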